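The isobutyl member: `CC(C)C[CH2:9][c:4]1[n:1][o:5][c:8](=O)[o:3]1>>CC(C)C[CH2:9][N:1]=[C:4]=[O:3].O=[C:8]=[O:5]`
The propanoyl member: `CCC(=O)[CH2:9][c:4]1[n:1][o:5][c:8](=O)[o:3]1>>CCC(=O)[CH2:9][N:1]=[C:4]=[O:3].O=[C:8]=[O:5]`

As drawn, from left to right, either reaction is a loss of carbon dioxide from a dioxazolone to an isocyanate (the Lossen type).

What stays the same in both: the dioxazolone ring, five-membered, made of two carbons, one nitrogen and two oxygens, with a carbonyl on the ring carbon between the two oxygens. Going round the ring: C4, N1, O5, C8, O3, and back to C4. C9 is a methylene carbon outside the ring, bonded to C4. The bond changes are shared by the two members: C9-N1 forms, while C9-C4, N1-O5 and C8-O3 break. C4-O3 rises to a double bond, and so does O5-C8. The ring comes apart into two products in each case: carbon dioxide, built from C8, O5 and the carbonyl oxygen on C8, and an isocyanate, with N1 bonded to C9 and C4, and O3 on C4.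

The one change is the group on C9. In the isobutyl member, C9 carries an isobutyl group, attached through its methylene carbon. In the propanoyl member, C9 carries a propanoyl group, attached through its carbonyl carbon. That puts the group directly on a reacting atom: C9 is the carbon that loses its bond to C4 and takes one to N1. The group's own atoms have no bond that forms or breaks, and the group stays on C9 in the isocyanate.

Both levels are asked on one set of geometries, optimised at B3LYP-D3(BJ)/def2-SVP; the barriers are told in electronic energy, in the gas phase; for either member a barrier is the height above the reactant at its lowest located minimum; which barrier is the lower is said only for gaps over 1.0 kcal/mol.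

The isobutyl member comes to a barrier of 39.2 kcal/mol at B3LYP-D3(BJ)/def2-SVP, the propanoyl member to one of 37.8 kcal/mol; between the two lies a gap of 1.4 kcal/mol, the propanoyl member being the lower.

At ωB97M-V/def2-TZVP the barrier is 43.2 kcal/mol for the isobutyl member and 42.1 kcal/mol for the propanoyl member; the propanoyl member's is the lower by 1.1 kcal/mol.

The isobutyl member's barrier moves by +4.0 kcal/mol from B3LYP-D3(BJ)/def2-SVP to ωB97M-V/def2-TZVP, the propanoyl member's by +4.3 kcal/mol; the propanoyl member's barrier less the isobutyl member's makes a gap of -1.4 kcal/mol before the change and of -1.1 kcal/mol after, a move of 0.3 kcal/mol.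

Over 269 counted pairs, made of 190 reactions of this class, a single barrier moves by a median of 3.3 kcal/mol, the gap of a pair by a median of 0.3 kcal/mol, signs left aside; eight of ten gaps keep within 0.7 kcal/mol; the order that is called at B3LYP-D3(BJ)/def2-SVP, in 63 pairs, stands at ωB97M-V/def2-TZVP in 34, is turned round in 1 and is too close to call in 28; this pair is among those counted.

Turning to a further pair of the class, the gap at ωB97M-V/def2-TZVP is estimated as the gap at B3LYP-D3(BJ)/def2-SVP, plus or minus 0.7 kcal/mol in eight cases of ten; a single barrier is another matter: its median move, 3.3 kcal/mol, is at least twice the gap's, 0.3 kcal/mol; how true either level is lies outside these numbers.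

For this pair the gap's move is 0.3 kcal/mol: within the 0.7 kcal/mol of eight in ten; and the order stands: the lower barrier is the propanoyl member's at B3LYP-D3(BJ)/def2-SVP and at ωB97M-V/def2-TZVP.

How often such an estimate holds was counted on some computed cases of the class; for further cases it may hold less often.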